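`C[C:7]#[N+:4][CH2-:8].C[Si](C)(C)[C:9]#[CH:2]>>C[Si](C)(C)[C:9]1=[CH:2][C:7](C)=[N:4][CH2:8]1`

`C[C:7]#[N+:4][CH2-:8].O=[N+]([O-])c1ccc([C:9]#[CH:2])cc1>>C[C:7]1=[N:4][CH2:8][C:9](c2ccc([N+](=O)[O-])cc2)=[CH:2]1`

Each of the two reactions drawn here, read from left to right, is a 1,3-dipolar cycloaddition of a nitrile ylide to an alkyne.

The single change between the two structures is the group on C9: a trimethylsilyl group in the trimethylsilyl member, a 4-nitrophenyl group in the 4-nitrophenyl member. In the trimethylsilyl member, a silicon atom is bonded directly to C9 and carries three methyl groups. In the 4-nitrophenyl member, a benzene ring is bonded to C9 through one ring carbon, and the nitro group stands on the ring carbon opposite.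

The nitrile ylide is the same molecule in both members: a chain of C7, N4 and C8, with a methyl group on C7, a formal positive charge on N4 and a formal negative charge on the methylene end, C8. Each alkyne is terminal: C2 bears a hydrogen, C9 bears the varied group, and C2-C9 is drawn as a triple bond.

Two bonds form in both members, C7-C2 and C8-C9, and no bond breaks. C2-C9 is drawn as a double bond in the product. The varied group therefore sits on an atom that gains a bond, and its own attachment to C9 stays intact.

Each product is a neutral five-membered ring of C9, C2, C7, N4 and C8. The ring holds a double bond between the nitrogen and the methyl-bearing carbon, a methylene at C8, and the varied group on C9.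

The geometries come from B3LYP-D3(BJ)/def2-SVP for both levels; the barriers are given in electronic energy, in the gas phase; two barriers that lie 1.0 kcal/mol or less apart count as too close to call; the two barriers have the same kind of zero: the separated molecules.

At M06-2X/def2-TZVP the calculation gives 6.3 kcal/mol for the trimethylsilyl member and 5.2 kcal/mol for the 4-nitrophenyl member; the gap is 1.1 kcal/mol, and the lower barrier is the 4-nitrophenyl member's.

The barriers at ωB97M-V/def2-TZVP are 6.2 kcal/mol for the trimethylsilyl member and 5.8 kcal/mol for the 4-nitrophenyl member: 0.4 kcal/mol apart, and so too close to call.

Between M06-2X/def2-TZVP and ωB97M-V/def2-TZVP the two barriers move by -0.1 kcal/mol (the trimethylsilyl member) and +0.6 kcal/mol (the 4-nitrophenyl member); with its sign, as the 4-nitrophenyl member's barrier less the trimethylsilyl member's, the gap reads -1.1 kcal/mol and then -0.4 kcal/mol: a move of 0.7 kcal/mol.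

Among 218 counted pairs that 239 reactions of the class form, the sizes of the moves have these medians: 0.4 kcal/mol for a barrier, 0.2 kcal/mol for a gap; for eight of ten gaps the move is 0.3 kcal/mol or less; the order that is called at M06-2X/def2-TZVP, in 131 pairs, stands at ωB97M-V/def2-TZVP in 126, is turned round in none and is too close to call in 5; this pair is one of those counted.

If a further pair of this class is in question, what the gap is at M06-2X/def2-TZVP serves as the estimate at ωB97M-V/def2-TZVP, and eight of ten stay within 0.3 kcal/mol of that; a barrier by itself moves by 0.4 kcal/mol in the median, at least twice as far as a gap (0.2 kcal/mol); these numbers are on the change of level alone, not on how true either level is.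

This pair's own move of the gap, 0.7 kcal/mol, lies beyond the 0.3 kcal/mol that covers eight cases of ten; the order of the two is called at M06-2X/def2-TZVP and too close to call at ωB97M-V/def2-TZVP.

How often such an estimate holds was counted on some computed cases of the class; for further cases it may hold less often.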